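How far along its path does the saddle point of this step lie, and does that go with other steps of its class?

Let us take it patiently and begin with the drawing, reading it group by group: `[OH+]=C([CH:2]=[CH2:4])/[CH:5]=[CH:1]/Cl>>OC1=[CH:5][C@@H:1](Cl)[CH2:4][CH+:2]1`.

The reactant `[CH2:4]=[CH:2]C(=[OH+])/[CH:5]=[CH:1]/Cl` is a cation. Its formal positive charge stands on an oxygen that carries one hydrogen and is double-bonded to a central carbon, and that central carbon holds two arms. In one arm, C2 is joined directly to the central carbon and bears one hydrogen, and it is double-bonded to C4, a plain methylene end. In the other arm, C5 is joined directly to the central carbon and bears one hydrogen, and it is double-bonded to C1. C1 bears one hydrogen and the chlorine, the one substituent on either arm. Look at the two outer ends of the arms, then: C4 carries two hydrogens, while C1 carries a hydrogen and a chlorine. The atoms next to them, C2 and C5, each carry a hydrogen and share the central carbon as a neighbour.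

The step drawn here, read from left to right, is a Nazarov cyclisation.

Now follow the atoms into the product, `OC1=[CH:5][C@@H:1](Cl)[CH2:4][CH+:2]1`. The two outer ends join, and C4-C1 forms as the new bond. C4-C2 drops to a single bond, and C5-C1 drops to a single bond. The product is a five-membered carbon ring. Walk round it and you meet the central carbon, C5, C1, C4 and C2, and then the central carbon again. Every hydrogen stays on its carbon, and the chlorine stays on C1. C1 now holds four different groups, and the drawing gives it one configuration. C4 is a methylene group within the ring. The oxygen is now a neutral hydroxyl group, and the carbon that bears it is drawn with a double bond to C5. The formal positive charge stands on C2, which still bears its one hydrogen and lies between C4 and the hydroxyl-bearing carbon.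

How far a bond has come means the share that it has made of its change in Wiberg bond order between the path's two ends; energies are electronic, at B3LYP-D3(BJ)/def2-SVP, in the gas phase, counted from the minimum at the reactant end of the path.

21.4 kcal/mol is the barrier, +7.3 kcal/mol the reaction energy.

At the saddle point C4-C1 measures 2.01 Å (bond order 0.49).

There the forming bond has come 48% of its way; in its class, 34 steps computed alike, the median is 45% and eight of ten lie between 36% and 51%: this step lies inside that span.

Up to a reaction energy of -2.8 kcal/mol, their median, these steps make up the half with the lower reaction energies, with saddle points at a median of 38%; the other half at 48%: in this class the bonds have come less far at the saddle points of the steps with the lower reaction energies; this step is of the half with the higher reaction energies.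

Beside two other classes computed alike, from the most downhill on, each with its median reaction energy and the median of how far the bonds have come at its saddle points: 166 steps of the kind an intramolecular Diels-Alder reaction: -36.3 kcal/mol, 35%; 94 steps of the kind a six-electron ring closure of a dienylketene to a cyclohexa-2,4-dienone: -28.2 kcal/mol, 28%; this step's own class, 34 steps: -2.8 kcal/mol, 45%.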